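`COC[N:8]=[N+:1]=[N-:2].COCC[C:9]#[CH:6]`

The bonds to be made are N8-C6 and N2-C9, in the step drawn as `COC[N:8]=[N+:1]=[N-:2].COCC[C:9]#[CH:6]>>COCC[c:9]1[n:2][n:1][n:8](COC)[cH:6]1`. The step drawn here, read from left to right, is a 1,3-dipolar cycloaddition of an azide to an alkyne. The azide on the left is a chain of three nitrogens, N8, N1 and N2, with a formal positive charge on N1 and a formal negative charge on N2. N8 carries a methoxymethyl group, attached through its methylene carbon. The alkyne on the left has a carbon-carbon triple bond between C6 and C9. C6 is the terminal carbon and bears a hydrogen, and C9 bears a methoxyethyl chain. On the right stands a single molecule, a triazole, built on a five-membered ring of three nitrogens and two carbons, and it carries no formal charge. N8-C6 forms between the nitrogen that bears the methoxymethyl group and the carbon that bears the hydrogen. N2-C9 forms between the negatively charged end of the azide and the carbon that bears the chain. None of the bonds of the two reactants is drawn as broken. N1-N2 and N1-N8 are double bonds in the azide as drawn and ring bonds in the triazole, and C6-C9 is a triple bond in the alkyne and a ring bond in the triazole. In the ring, C6 and its hydrogen stand between N8 and C9. Each reaction energy is taken between the separate, relaxed molecules of the two sides; electronic energies in the gas phase are used throughout; one set of geometries, optimised at B3LYP-D3(BJ)/def2-SVP, serves both levels. For this step the calculation gives a reaction energy of -71.7 kcal/mol at M06-2X/def2-TZVP and of -75.2 kcal/mol at ωB97M-V/def2-TZVP; that is a shift of -3.5 kcal/mol. For this class (427 counted steps), the same change of level shifts the reaction energy by -3.5 kcal/mol in the median, by -4.5 kcal/mol to -3.1 kcal/mol in eight of ten; this step, one of those counted, lies inside that span. On a further step of the class, take 3.5 kcal/mol off the value at M06-2X/def2-TZVP, and the result estimates its reaction energy at ωB97M-V/def2-TZVP, give or take 1.0 kcal/mol (how far the span above reaches from its median); what the margin covers is the shift's spread among the counted steps, not the error of either level. On this step -71.7 kcal/mol less 3.5 kcal/mol gives -75.2 kcal/mol, which is the value computed at ωB97M-V/def2-TZVP to the tenth.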